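`CC(C)/[CH:1]=[S+:4]/[O-:5].COC(OC)[C:8]#[CH:2]>>COC(OC)[C:8]1=[CH:2][C@H:1](C(C)C)[S:4][O:5]1`

`CC(C)/[CH:1]=[S+:4]/[O-:5].CC(C)(C)[C:8]#[CH:2]>>CC(C)[C@H:1]1[S:4][O:5][C:8](C(C)(C)C)=[CH:2]1`

The pair shown is made of two reactions of a single class: from left to right as drawn, a 1,3-dipolar cycloaddition of a sulfine (a thiocarbonyl oxide) to an alkyne each time.

The single change between the two structures is the group on C8: a dimethoxymethyl group in the dimethoxymethyl member, a tert-butyl group in the tert-butyl member. On the left-hand side of each reaction stand two separate molecules. One is the same sulfine in both members, with an isopropyl group and a hydrogen on C1, C1 doubly bonded to S4, and S4 joined to O5, with a positive formal charge on S4 and a negative one on O5. The other is an alkyne in which C2, bearing hydrogen, is triply bonded to C8, bearing the varied group. On the right-hand side stands one molecule, a ring of five atoms running C1, C2, C8, O5, S4. It has two bonds that the left-hand side lacks, C1-C2 and O5-C8. No bond is gone entirely: C1-S4 drops to a single bond, C2-C8 drops to a double bond, and the formal charges on S4 and O5 are gone. The varied group sits directly on C8, an atom whose bonds change, on both sides: on the left-hand side it is attached to an alkyne carbon, and on the right-hand side to a ring carbon bonded to O5 and doubly bonded to C2.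

Gas phase and electronic energy are common to the four reaction energies; right-hand side less left-hand side, taken between the separate, relaxed molecules of the two sides: that is either member's reaction energy; lower means more negative or less positive, and a lower member is named only where the two differ by more than 1.0 kcal/mol; the same structures, those optimised at B3LYP-D3(BJ)/def2-SVP, are used at both levels.

For the reaction energy at B3LYP/def2-SVP the calculation returns -61.7 kcal/mol for the dimethoxymethyl member and -59.4 kcal/mol for the tert-butyl member; the difference comes to 2.3 kcal/mol, and the lower value belongs to the dimethoxymethyl member.

The dimethoxymethyl member's reaction energy at B3LYP-D3(BJ)/def2-SVP amounts to -70.7 kcal/mol, the tert-butyl member's to -68.4 kcal/mol, so that the dimethoxymethyl member lies 2.3 kcal/mol lower.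

Run the tert-butyl member's reaction forwards and the dimethoxymethyl member's backwards, on paper: the energy of that exchange is the tert-butyl member's reaction energy less the dimethoxymethyl member's.

From B3LYP/def2-SVP to B3LYP-D3(BJ)/def2-SVP, -9.0 kcal/mol is the shift of the dimethoxymethyl member's reaction energy and -9.0 kcal/mol that of the tert-butyl member's; the difference is +2.3 kcal/mol both times: unchanged to the tenth.

For this class the count runs over 566 pairs, which draw on 461 reactions: the median shift of a reaction energy is 8.4 kcal/mol in size, the median change of a difference 0.7 kcal/mol; eight in ten differences change by 1.3 kcal/mol or less; 429 pairs can be ranked at B3LYP/def2-SVP, and at B3LYP-D3(BJ)/def2-SVP the ranking is unchanged in 390, reversed in 1 and lost, as too close, in 38; this pair is part of that count.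

Given a further pair from this class, take the difference as it stands at B3LYP/def2-SVP and use that value at B3LYP-D3(BJ)/def2-SVP: eight pairs out of ten stay within 1.3 kcal/mol; of the 429 ranked pairs the ranking survives in 390; for a single reaction energy the median shift is 8.4 kcal/mol, two times the difference's 0.7 kcal/mol or more; the counts compare one setting with the other and give no verdict on either level.

The rule holds exactly here: the difference is the same to the tenth at both settings; the dimethoxymethyl member stays the lower member, at B3LYP/def2-SVP and at B3LYP-D3(BJ)/def2-SVP.

How often such an estimate holds was counted on some computed cases of the class; for further cases it may hold less often.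

A basis as small as def2-SVP describes oxidised sulfur poorly. On the same geometries the more reliable ωB97M-V/def2-TZVP gives reaction energies of -57.2 kcal/mol for the dimethoxymethyl member and -55.2 kcal/mol for the tert-butyl member.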